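Student: Going through `C[C:1](=O)[N:8](C)/[CH:3]=[N:6]/c1cccc(F)c1>>C[C:1](=O)[N:6](c1cccc(F)c1)/[CH:3]=[N:8]/C`, must C1-N6 be made and C1-N8 be broken, and what else changes at the atoms between them?

Tutor: Yes: C1-N6 forms and C1-N8 breaks. As drawn, from left to right, this step is a 1,3-shift of an acyl group between the two nitrogens of an amidine. C1 is the carbonyl carbon of an acetyl group, bonded to a methyl group and doubly bonded to oxygen. Both molecules are amidines that carry this acetyl group on one nitrogen. In the reactant, N8 is the acylated nitrogen: it bears C1, a methyl group and C3 by three single bonds. N6 is there the imine nitrogen, doubly bonded to C3 and singly bonded to a phenyl ring. That ring bears one fluorine, meta to the carbon bonded to N6. C3 stands between the two nitrogens and carries one hydrogen. N8-C3 rises to a double bond, and C3-N6 drops to a single bond. In the product, N6 is the acylated nitrogen with three single bonds, and N8 is the imine nitrogen with the methyl group.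

Barriers are told in electronic energy, at B3LYP-D3(BJ)/def2-SVP; every barrier is taken from the reactant at its lowest located minimum; every structure stays as optimised in the gas phase; a solvent model changes the energy alone. The barrier of this step is 38.9 kcal/mol in the gas phase, 38.5 kcal/mol in a conductor-like polarizable continuum model of toluene; the shift with the change of medium is -0.4 kcal/mol. With 86 steps of this class counted, the shift of the barrier has -1.1 kcal/mol as its median and -2.0 kcal/mol to -0.4 kcal/mol as the span of eight in ten; this step, itself counted, lies at the upper edge of that span. When a further step of the class is taken up, the estimate of the barrier in the conductor-like model of toluene is the value in the gas phase less 1.1 kcal/mol, the margin being 0.9 kcal/mol (so far does the span reach from its median); the margin takes up the spread of the shift: how near a continuum model comes to a real solvent is another matter; with 0.9 kcal/mol of margin on 1.1 kcal/mol, eight cases of ten share the sign of the shift, while its size runs from -2.0 kcal/mol to -0.4 kcal/mol. Carried out on this step, the rule gives 38.9 kcal/mol less 1.1 kcal/mol, that is 37.8 kcal/mol; in the conductor-like model of toluene the calculation finds 38.5 kcal/mol; the gap, 0.7 kcal/mol, lies inside the margin; without the 1.1 kcal/mol of the rule the gap is 0.4 kcal/mol, the smaller of the two: here the 1.1 kcal/mol takes the estimate further off.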